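Take the drawing first, and read what sits on the reacting atoms: `CC(=O)[N-:7]/[N+:5](C)=[N:9]/C.CO/[CH:6]=[CH:1]/C>>CO[C@@H:6]1[N:7](C(C)=O)[N:5](C)[N:9](C)[C@H:1]1C`. The step drawn here, read from left to right, is a 1,3-dipolar cycloaddition of an azimine to an alkene. What do you see on the left? The azimine is a chain of three nitrogens. Its end atom N7 carries an acetyl group and a formal negative charge, the middle atom N5 carries a methyl group and a formal positive charge, and the other end atom N9 carries a methyl group and is drawn double-bonded to N5. In the alkene, the double bond joins C6, which bears a methoxy group and one hydrogen, to C1, which bears a methyl group and one hydrogen. And what do you find on the right? You find one neutral molecule, built on a saturated ring of five atoms: three nitrogens in a row, closed by two carbons. Which bonds are new? Two bonds form, N9-C1 and N7-C6. Which are gone? Nothing breaks outright. N9-N5 drops to a single bond. C1-C6 drops to a single bond. The formal charges on N7 and N5 have no counterpart on the product side. C1 and C6 are stereocentres in the product, each drawn with a defined configuration. By reaction energy is meant the difference between the separate, relaxed molecules of the two sides; both levels are run on one set of geometries, from B3LYP-D3(BJ)/def2-SVP; electronic energies in the gas phase are used throughout. For this step the calculation gives a reaction energy of -40.4 kcal/mol at B3LYP/def2-SVP and of -50.6 kcal/mol at B3LYP-D3(BJ)/def2-SVP, a shift of -10.2 kcal/mol. Over 232 counted steps of this class, the median shift is -9.4 kcal/mol and eight of ten fall between -10.9 kcal/mol and -7.8 kcal/mol; this step, one of those counted, lies inside that span. As to a further step of the class, the reaction energy at B3LYP-D3(BJ)/def2-SVP is estimated as the one at B3LYP/def2-SVP less 9.4 kcal/mol, with a margin of 1.6 kcal/mol (how far the span above reaches from its median); the margin is on the shift between the two levels alone, not on how accurate either level is. On this step: -40.4 kcal/mol less 9.4 kcal/mol gives -49.8 kcal/mol; at B3LYP-D3(BJ)/def2-SVP the calculation gives -50.6 kcal/mol, 0.8 kcal/mol away, inside the margin.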